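`COC(=O)C[C@:1]12O[C@H:5]([CH:6]=[CH:7]1)[C:9](C(F)(F)F)=[C:2]2C(F)(F)F`

Two bonds have to break, C1-C2 and C5-C9, and the list of bonds that form between atoms not yet joined is empty. Everything else happens in bonds that already exist: C1-C7 and C6-C5 gain double-bond character, C7-C6 drops to a single bond, and C9-C2, a double bond as drawn, comes out as a triple bond. Written out for the (methoxycarbonyl)methyl member, the change is `COC(=O)C[C@:1]12O[C@H:5]([CH:6]=[CH:7]1)[C:9](C(F)(F)F)=[C:2]2C(F)(F)F>>COC(=O)C[c:1]1o[cH:5][cH:6][cH:7]1.FC(F)(F)[C:9]#[C:2]C(F)(F)F`.

What does the drawing itself tell us? Each reactant is a bridged bicycle: a six-membered carbon ring spanned by one oxygen atom. That oxygen joins C1 to C5, and one trifluoromethyl group stands on each of C2 and C9. The five-membered ring that holds the oxygen stays behind as a furan ring, and the fragment that leaves is `FC(F)(F)C#CC(F)(F)F`, the same molecule in all five members.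

The structures settle the list of bonds and nothing beyond it. They hold no energy and no picture of the saddle point. Three things therefore have to be known before anything is claimed. How high is the barrier in each member? Which other quantity changes from member to member along with it? And what do C1-C2 and C5-C9 look like at the transition state?

Only one position varies: the group on C1. C1 is a bridgehead and one end of C1-C2, so the varied group is bonded directly to a reacting atom. C5, the other bridgehead, carries hydrogen in every member.

As drawn, the five groups fall into two sets. In `COC(=O)C[C@@:1]12[CH:7]=[CH:6][C@@H:5](O1)[C:9](C(F)(F)F)=[C:2]2C(F)(F)F`, the (methoxycarbonyl)methyl member, a methylene carbon joins C1 to the ester group. In `FC(F)(F)[C:9]1=[C:2](C(F)(F)F)[C@@:1]2(C3OCCO3)[CH:7]=[CH:6][C@@H:5]1O2`, the 1,3-dioxolan-2-yl member, C1 bears the saturated ring carbon that holds both ring oxygens. Both of these attach through a saturated carbon. In the second set the attaching atom belongs to an unsaturated ring: in `FC(F)(F)C1=C(C(F)(F)F)[C@@]2(c3ccco3)C=C[C@@H]1O2`, the 2-furyl member, that carbon is next to the ring oxygen; in `FC(F)(F)C1=C(C(F)(F)F)[C@]2(c3ccoc3)C=C[C@H]1O2`, the 3-furyl member, one ring carbon lies between it and the oxygen; and `FC(F)(F)C1=C(C(F)(F)F)[C@]2(c3ccc(Br)cc3)C=C[C@H]1O2`, the 4-bromophenyl member, has a six-membered ring with bromine opposite the point of attachment. Does this division into two sets appear in any computed quantity? The drawings cannot answer that, and each quantity has to be examined on its own.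

Energies need a convention, and here it is: what follows is electronic energy at ωB97M-V/def2-TZVP on geometries from B3LYP-D3(BJ)/def2-SVP in the gas phase wherever nothing else is named, with each barrier counted from the reactant at its lowest located minimum. How high, then, is the climb? The calculation ranks the five members, in rising order of the barrier in electronic energy above the reactant at its lowest located minimum at ωB97M-V/def2-TZVP//B3LYP-D3(BJ)/def2-SVP in the gas phase: the 2-furyl member, 35.5 kcal/mol, and the 4-bromophenyl member, 35.6 kcal/mol, and the 3-furyl member, 35.7 kcal/mol, about the same; the (methoxycarbonyl)methyl member, 38.2 kcal/mol; the 1,3-dioxolan-2-yl member, 39.9 kcal/mol. The whole series spans a range of 4.4 kcal/mol between the lowest and the highest value of the barrier in electronic energy above the reactant at its lowest located minimum at ωB97M-V/def2-TZVP//B3LYP-D3(BJ)/def2-SVP in the gas phase in the series.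

A ranking alone names no companion quantity, so the sceptic takes the candidates one at a time. The barrier is measured from the reactant to the saddle point. The reaction energy is a different difference: from the reactant to two separate molecules, a substituted furan and the common fragment. What does that second climb cost? Here the computed values stand, in rising order of the reaction energy in electronic energy between the separate, relaxed molecules of the two sides at ωB97M-V/def2-TZVP//B3LYP-D3(BJ)/def2-SVP in the gas phase: the 2-furyl member, 22.9 kcal/mol, and the 4-bromophenyl member, 23.6 kcal/mol, and the 3-furyl member, 23.8 kcal/mol, about the same; the 1,3-dioxolan-2-yl member, 27.3 kcal/mol, and the (methoxycarbonyl)methyl member, 27.6 kcal/mol, about the same. Does the reaction energy go along with the barrier here?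

Among the five members, in every pair that differs in both, the lower barrier in electronic energy above the reactant at its lowest located minimum at ωB97M-V/def2-TZVP//B3LYP-D3(BJ)/def2-SVP in the gas phase goes with the lower reaction energy between the separate, relaxed molecules of the two sides; in one further pair the barrier differs though the reaction energy does not.

Now the transition state itself, starting with C5-C9. What distance separates C5 from C9 at that point? Across the series the lengths stand, in rising order of the length of C5-C9 at the transition state: the 2-furyl member, 1.99 Å, and the 3-furyl member, 2.01 Å, and the 4-bromophenyl member, 2.01 Å, about the same; the (methoxycarbonyl)methyl member, 2.12 Å, and the 1,3-dioxolan-2-yl member, 2.14 Å, about the same. Does the C5-C9 distance at the transition state go along with the barrier?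

Among the five members, in every pair that differs in both, the lower barrier in electronic energy above the reactant at its lowest located minimum at ωB97M-V/def2-TZVP//B3LYP-D3(BJ)/def2-SVP in the gas phase goes with the shorter C5-C9 distance at the transition state; in one further pair the barrier differs though that distance does not.

The other breaking bond comes next. For the three members with an unsaturated ring on C1, the optimised structures place C1-C2 at 2.39 Å at the transition state of the 2-furyl member, C1-C2 at 2.36 Å at the transition state of the 4-bromophenyl member and C1-C2 at 2.36 Å at the transition state of the 3-furyl member. For the two members with a saturated carbon on C1, they place C1-C2 at 2.27 Å at the transition state of the (methoxycarbonyl)methyl member and C1-C2 at 2.25 Å at the transition state of the 1,3-dioxolan-2-yl member. Does the C1-C2 distance at the transition state go along with the barrier?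

Among the five members, in every pair that differs in both, the lower barrier in electronic energy above the reactant at its lowest located minimum at ωB97M-V/def2-TZVP//B3LYP-D3(BJ)/def2-SVP in the gas phase goes with the longer C1-C2 distance at the transition state; in one further pair the barrier differs though that distance does not.

Next come the bond orders, and one convention for them: bond orders are Wiberg bond orders in the IAO basis, at B3LYP-D3(BJ)/def2-SVP. A distance is one measure of a breaking bond, and its bond order is another, so the question can be put again in those terms. How far have the two bonds come at the transition state? Take one member from each set: the two breaking bonds have made 63% of their change in bond order on average at the transition state of the 2-furyl member, and the two breaking bonds have made 63% of their change in bond order on average at the transition state of the 1,3-dioxolan-2-yl member. Where does that place the saddle point on the path? In the calculation, the transition state is late in all five members.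

One question remains, and the average hides it. How do the two bonds stand against each other within a single member? Looking again at the same two members, at the transition state of the 2-furyl member, C1-C2 is further along than C5-C9, while C1-C2 and C5-C9 are about equally far along at the transition state of the 1,3-dioxolan-2-yl member. And how evenly do the two bonds change across all five members? The computed measure of that is the synchronicity, in rising order of the synchronicity at the transition state: the 2-furyl member, 0.84, and the 3-furyl member, 0.86, and the 4-bromophenyl member, 0.86, about the same; the (methoxycarbonyl)methyl member, 0.95, and the 1,3-dioxolan-2-yl member, 0.96, about the same.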